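Here is the problem as it is set. We take the step `C[C:8]1([CH3:7])[NH+]=[C:3](C)[O:9][N-:2]1>>C[C:8]1=[N:2][O:9][C:3](C)([CH3:7])N1`, in which a methyl group changes its place on a five-membered ring. We want the height of the barrier and the position of the transition state between the two sides. What follows is electronic energy at B3LYP-D3/TZVP in the gas phase wherever nothing else is named, with each barrier counted from the reactant as the data set optimised it on its own. The RGD1 data set reports no path followed from this saddle point at a DFT level; it assigned the saddle point to this reaction with a trained classifier; the energies, at B3LYP-D3/TZVP, are the set's own, and the bond orders and charges are ours, at B3LYP-D3(BJ)/def2-SVP on the set's geometries. The data set lists this step in the opposite direction: the side told here as the reactant is the one that it lists as the product, and the barrier told here is counted from the data set's own energies of the saddle point and of that side.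

Let us read the structures. The reactant `C[C:3]1=[NH+][C:8](C)([CH3:7])[N-:2][O:9]1` is a five-membered ring drawn with separated formal charges: a positive charge on the protonated ring nitrogen, which is double-bonded to C3, and a negative charge on N2. C8 is a quaternary carbon that bears two methyl groups, one of them C7, and it stands between N2 and the protonated nitrogen. C3 carries one methyl group and is bonded to O9, and O9 is bonded to N2. The product `C[C:8]1=[N:2][O:9][C:3](C)([CH3:7])N1` is drawn without formal charges. There C3 bears two methyl groups, and C8 keeps one methyl group.

Which bonds change, then? C7-C8 breaks. C3-C7 forms. C8-N2 rises to a double bond, and the double bond between C3 and the protonated ring nitrogen drops to a single bond. C3 and C8 are both bonded to the ring nitrogen that carries the hydrogen, so C7, C8, that nitrogen and C3 make up the ring of four reacting atoms at the transition state.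

Now, what would one say with only the whiteboard? The forecaster reasoned that the lone pair on N2 pushes toward C8 while the methyl group carries carbanion-like density toward the cationic C3. It reasoned that this push keeps C8 from becoming a bare cation. The forecaster thought that losing the charge separation should release a good deal of energy, and that the saddle point should therefore lie toward the reactant side. The forecaster argued that C3 and C8 sit close enough in the ring for a bridging methyl group to need only limited stretching. It expected the breaking contact to be the shorter of the two. On the height, the forecaster judged that a methyl transfer of this kind carries an intrinsic penalty, but it thought that the charged reactant and the push from N2 should keep the cost down.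

We turn to the geometry of the saddle point, where the calculation gives C7-C8 at 2.27 Å and C3-C7 at 2.53 Å at the transition state. On the breaking bond: the forecast of 2.05 Å for C7-C8 was 0.22 Å too short. On the forming bond: the forecast of 2.15 Å for C3-C7 was 0.38 Å too short.

How much bonding does the methyl carbon keep at those distances? A word on the measures: charges are IAO charges and bond orders are Wiberg bond orders in the IAO basis, at B3LYP-D3(BJ)/def2-SVP on the data set's geometries. The calculation gives a bond order of 0.38 for C7-C8 at the transition state and a bond order of 0.28 for C3-C7. On the share of each change: C7-C8 stands at 61% of its change in bond order, and C3-C7 stands at 28% of its change in bond order. For the pair, on average the two forming and breaking bonds stand at 44% of their change in bond order, and by that measure the saddle point is central. The bond from C8 to the formerly anionic nitrogen shows a bond order of 1.47 for C8-N2 at the transition state. The charges speak to the picture of the migrating group: the calculation finds C7 with a charge of -0.64 e, between C3 with a charge of 0.34 e and C8 with a charge of 0.24 e.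

Now the energies. For the balance of the two sides the calculation gives a reaction energy in electronic energy at B3LYP-D3/TZVP in the gas phase (between the molecules of the two sides, each as the data set optimised it on its own) that comes to -39.5 kcal/mol. For the climb it gives a barrier in electronic energy at B3LYP-D3/TZVP in the gas phase (above the reactant as the data set optimised it on its own) that comes to 43.4 kcal/mol. On the height: the blind forecast of 32.0 kcal/mol for the barrier in electronic energy at B3LYP-D3/TZVP in the gas phase (above the reactant as the data set optimised it on its own) was 11.4 kcal/mol too low. For the way back the calculation gives a reverse barrier in electronic energy at B3LYP-D3/TZVP in the gas phase (above the product as the data set optimised it on its own) that comes to 82.9 kcal/mol.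

In short: a barrier of 43.4 kcal/mol in electronic energy at B3LYP-D3/TZVP in the gas phase (above the reactant as the data set optimised it on its own); a central transition state.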